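Which bonds have to be made, and which broken, in `C[N-:9][N+:7]#[C:6]C(F)(F)F.CC/[CH:2]=[CH:5]/C>>CC[C@@H:2]1[C:6](C(F)(F)F)=[N:7][N:9](C)[C@H:5]1C`? As drawn, from left to right, this step is a 1,3-dipolar cycloaddition of a nitrile imine to an alkene. Two bonds form: C6-C2 and N9-C5. And what breaks? As drawn, no bond is lost outright, but two bonds change their order. C6-N7, a triple bond in the nitrile imine as drawn, drops to a double bond. C2-C5 drops to a single bond. N9-N7 is drawn as a single bond on both sides of the arrow.

Now take the partners one at a time. What does the nitrile imine carry? N9 bears a methyl group and the formal negative charge. Its neighbour N7 bears the formal positive charge and has no substituent. C6, at the other end of the chain, carries the trifluoromethyl group. You can see that the three reacting atoms of this molecule run C6, N7, N9, with a substituent at each end.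

What about the alkene? C2 and C5 are joined by a double bond, drawn trans, and each of them carries one hydrogen. C2 bears an ethyl group and C5 bears a methyl group. The two ends of this alkene differ, so you need to ask which end meets which. In the drawn product, C6 is bonded to the ethyl-bearing C2, and N9 is bonded to the methyl-bearing C5.

The new molecule is a ring of five atoms with no formal charges, and C2 and C5 are now stereocentres, each drawn with a defined configuration.

The geometries come from B3LYP-D3(BJ)/def2-SVP; the barriers, electronic energies in the gas phase, count from the complex of the two partners. Counted from the separated molecules this step's barrier at B3LYP-D3(BJ)/def2-SVP is 1.6 kcal/mol: the two first bind to a complex 6.7 kcal/mol below them, and it is from that complex that the climb to the saddle point starts; so the barriers here count from it. One caution: in a basis of this size each partner borrows the other's basis functions once the two are close, which lowers the complex and the transition state by a few kcal/mol against the separated molecules (basis-set superposition). From B3LYP-D3(BJ)/def2-SVP to B3LYP-D3(BJ)/def2-TZVP this step's barrier goes from 8.3 kcal/mol to 9.1 kcal/mol: by +0.8 kcal/mol. For that change the class's median is +0.7 kcal/mol over 285 steps computed alike; eight of ten lie between +0.1 kcal/mol and +1.5 kcal/mol; this step lies inside that span. What to allow for on a next step of this class computed alike: 0.8 kcal/mol around the barrier at B3LYP-D3(BJ)/def2-SVP with the class's median added, as in eight of ten or more of these steps. For this step the sum is 9.0 kcal/mol and the barrier at B3LYP-D3(BJ)/def2-TZVP 9.1 kcal/mol: 0.1 kcal/mol apart, within the allowance; taken as it is, the barrier at B3LYP-D3(BJ)/def2-SVP misses that at B3LYP-D3(BJ)/def2-TZVP by 0.8 kcal/mol; this step is one of the 285 steps counted.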